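I start with what is drawn. `Clc1ccc(/[N:6]=[CH:7]/[C:9]2=[C:1]([CH3:2])CCC2)cc1>>Clc1ccc([NH:6]/[CH:7]=[C:9]2/CCC[C:1]2=[CH2:2])cc1`

On the left, N6 carries the chlorophenyl ring and has a double bond to C7. C7 bears one hydrogen and is joined to C9. C9 has a double bond to C1, and both of these carbons belong to a carbocycle. That carbocycle has five ring atoms. C1 also carries the methyl carbon C2, and H2 is one of the three hydrogens on C2. On the right, the former H2 stands on N6. So the H2-N6 bond forms and the H2-C2 bond breaks. Along the chain, C2-C1 rises to a double bond, C1-C9 drops to a single bond, C9-C7 rises to a double bond and C7-N6 drops to a single bond.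

As drawn, from left to right, this step is a [1,5] sigmatropic shift of hydrogen from a methyl group, cis to the imine carbon and facing the lone pair of nitrogen, to the nitrogen of a 1-azadiene, giving a dienamine.

The saddle point and the minima on both sides were optimised at B3LYP-D3(BJ)/def2-SVP in gas phase. Every other level is a single point on those structures. I have three open questions. What does each other level do to the barrier? How high is the barrier at each level? What is the reaction energy at each?

I fix my reference now. What follows is electronic energy at B3LYP-D3(BJ)/def2-SVP in the gas phase, with each barrier counted from the reactant at its lowest located minimum, wherever nothing else is named.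

I take the shifts one at a time. Set against B3LYP-D3(BJ)/def2-SVP, B3LYP-D3(BJ)/6-31G(d)//B3LYP-D3(BJ)/def2-SVP raises the barrier, counted from the reactant at its lowest located minimum, by 4.0 kcal/mol; both barriers are in electronic energy in the gas phase. A different functional comes next, with two basis sets. Set against B3LYP-D3(BJ)/def2-SVP, M06-2X/6-311+G(d,p)//B3LYP-D3(BJ)/def2-SVP raises the barrier, counted from the reactant at its lowest located minimum, by 3.7 kcal/mol; both barriers are in electronic energy in the gas phase. Now its other basis set. Set against B3LYP-D3(BJ)/def2-SVP, M06-2X/6-31G(d)//B3LYP-D3(BJ)/def2-SVP raises the barrier, counted from the reactant at its lowest located minimum, by 5.4 kcal/mol; both barriers are in electronic energy in the gas phase. Two further functionals remain, with one basis set each. Set against B3LYP-D3(BJ)/def2-SVP, PBE0-D3(BJ)/def2-TZVP//B3LYP-D3(BJ)/def2-SVP moves the barrier, counted from the reactant at its lowest located minimum, by 0.3 kcal/mol: the two values count as about the same; both barriers are in electronic energy in the gas phase. I turn to the last one. Set against B3LYP-D3(BJ)/def2-SVP, ωB97X-D/6-311+G(d,p)//B3LYP-D3(BJ)/def2-SVP raises the barrier, counted from the reactant at its lowest located minimum, by 3.5 kcal/mol; both barriers are in electronic energy in the gas phase.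

Now I want the barriers themselves, in the same order of levels. With the saddle point and the minima on both sides kept as optimised at B3LYP-D3(BJ)/def2-SVP, the barrier in electronic energy above the reactant at its lowest located minimum in the gas phase comes to 29.1 kcal/mol at B3LYP-D3(BJ)/def2-SVP, 33.1 kcal/mol at B3LYP-D3(BJ)/6-31G(d), 32.8 kcal/mol at M06-2X/6-311+G(d,p), 34.5 kcal/mol at M06-2X/6-31G(d), 29.4 kcal/mol at PBE0-D3(BJ)/def2-TZVP and 32.6 kcal/mol at ωB97X-D/6-311+G(d,p).

The two ends of the step remain, the reactant and the dienamine. I begin at the geometry's own level and note a 5.2 kcal/mol reaction energy between the reactant and the product, each at its lowest located minimum, in electronic energy at B3LYP-D3(BJ)/def2-SVP in the gas phase. Next I write down a 10.0 kcal/mol reaction energy between the reactant and the product, each at its lowest located minimum, in electronic energy at B3LYP-D3(BJ)/6-31G(d)//B3LYP-D3(BJ)/def2-SVP in the gas phase. Then comes a 6.5 kcal/mol reaction energy between the reactant and the product, each at its lowest located minimum, in electronic energy at M06-2X/6-311+G(d,p)//B3LYP-D3(BJ)/def2-SVP in the gas phase. Beside it I put a 9.4 kcal/mol reaction energy between the reactant and the product, each at its lowest located minimum, in electronic energy at M06-2X/6-31G(d)//B3LYP-D3(BJ)/def2-SVP in the gas phase. I add a 6.3 kcal/mol reaction energy between the reactant and the product, each at its lowest located minimum, in electronic energy at PBE0-D3(BJ)/def2-TZVP//B3LYP-D3(BJ)/def2-SVP in the gas phase. I close with a 6.9 kcal/mol reaction energy between the reactant and the product, each at its lowest located minimum, in electronic energy at ωB97X-D/6-311+G(d,p)//B3LYP-D3(BJ)/def2-SVP in the gas phase.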